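In `c1ccc(O[C:9]([CH:7]=[C:10]=[O:3])=[O:2])cc1.[CH2:1]=[O:8]>>c1ccc(O[C:9]2=[CH:7][C:10](=[O:3])[O:8][CH2:1][O:2]2)cc1` the bonds to be made are O2-C1 and C10-O8, and none is broken outright. The step drawn here, read from left to right, is a [4+2] cycloaddition of an alpha-oxoketene with a carbonyl compound to a 1,3-dioxin-4-one. One reactant, `[O:3]=[C:10]=[CH:7][C:9](=[O:2])Oc1ccccc1`, is the alpha-oxoketene, built on a chain of three carbons. C10 is the ketene carbon, with double bonds to C7 and to O3. C7 carries one hydrogen and links C10 to C9. C9 is the carbonyl carbon of a phenyl ester: it holds O2 by a double bond and bears a phenoxy group through its other oxygen. The other reactant, `[CH2:1]=[O:8]`, is formaldehyde, the carbonyl compound of this step. Its carbon, C1, carries two hydrogens and a double bond to O8, and no substituent stands on either atom. The oxoketene contributes the four-atom chain O2, C9, C7 and C10, and formaldehyde contributes C1 and O8. The new bonds link the ester's carbonyl oxygen, O2, to the carbon of formaldehyde, and the ketene carbon, C10, to the oxygen of formaldehyde. Within the chain, C9-C7 rises to a double bond, while O2-C9 and C7-C10 each drop to a single bond. In formaldehyde, C1-O8 drops to a single bond. The product, `[O:3]=[C:10]1[CH:7]=[C:9](Oc2ccccc2)[O:2][CH2:1][O:8]1`, has a new six-membered ring holding both new bonds. In that ring C1 is a methylene carbon between O2 and O8, C10 bears O3 as its carbonyl oxygen, and C9 bears the phenoxy group on the new ring double bond to C7. Geometries from B3LYP-D3(BJ)/def2-SVP; on them electronic energies in the gas phase, barriers from the complex of the two partners. From the separated molecules this step's barrier at B3LYP-D3(BJ)/def2-SVP reads -0.3 kcal/mol: the minus sign means that the saddle point lies below them; they first bind to a complex 5.5 kcal/mol below them, and from that complex the barriers here are counted. The depth of the complex is no sharp number here: in a double-zeta basis close partners borrow each other's basis functions, and that lowers both the complex and the transition state by a few kcal/mol against the separated molecules. From B3LYP-D3(BJ)/def2-SVP to B3LYP-D3(BJ)/def2-TZVP this step's barrier goes from 5.2 kcal/mol to 7.3 kcal/mol: by +2.1 kcal/mol. Among the 248 steps of its class computed alike the median move is +1.7 kcal/mol; between +0.8 kcal/mol and +2.4 kcal/mol lie eight of ten: this step lies inside that span. What to allow for on a next step of this class computed alike: 0.9 kcal/mol around the barrier at B3LYP-D3(BJ)/def2-SVP with the class's median added, as in eight of ten or more of these steps. For this step the sum is 6.9 kcal/mol and the barrier at B3LYP-D3(BJ)/def2-TZVP 7.3 kcal/mol: 0.4 kcal/mol apart, within the allowance; without the median added the miss is 2.1 kcal/mol; this step is one of the 248 steps counted.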